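`[CH:2]#[N+:9][O-:8].C[C:1](c1ccc(OC(F)(F)F)cc1)=[S:7]`

Five atoms make the ring where the bonds change, C1, S7, C2, N9 and O8, and the step as drawn is `[CH:2]#[N+:9][O-:8].C[C:1](c1ccc(OC(F)(F)F)cc1)=[S:7]>>C[C@@:1]1(c2ccc(OC(F)(F)F)cc2)[O:8][N:9]=[CH:2][S:7]1`. As drawn, from left to right, this step is a 1,3-dipolar cycloaddition of a nitrile oxide to a thiocarbonyl group.

Left side first, two molecules. `[CH:2]#[N+:9][O-:8]` is a nitrile oxide of three heavy atoms: C2 carries one hydrogen and a triple bond to N9, N9 has the formal positive charge, and O8 has the formal negative charge. `C[C:1](=[S:7])c1ccc(OC(F)(F)F)cc1` is a thioketone: C1 is double-bonded to S7 and also carries a methyl group and a benzene ring, and that ring has a trifluoromethoxy group para to C1.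

Right side, one molecule: `C[C@@:1]1(c2ccc(OC(F)(F)F)cc2)[O:8][N:9]=[CH:2][S:7]1`, a five-membered ring of two carbons, oxygen, nitrogen and sulfur. Two bonds are new. C2-S7 joins the nitrile oxide's carbon to the sulfur, and O8-C1 joins its oxygen to the thiocarbonyl carbon. As drawn, no pair of bonded atoms comes apart completely. S7-C1 drops to a single bond. C2-N9, triple in the reactant, is a double bond in the product. The product carries no formal charges. Note for later: O8 and S7 both end up on C1, and C2 lies between S7 and N9. With methyl, aryl, O8 and S7 on it, C1 is a stereocentre in the product, and the drawing gives one configuration.

The geometries, the harmonic frequencies and the energies all come from one level, B3LYP-D3(BJ)/def2-SVP in the gas phase; in this class two molecules become one; each reaction energy is the difference between the separate, relaxed molecules of the two sides: what the product side has, less what the reactant side has; free energies are for ideal gases at 298.15 K, each species at 1 atm. For this step the calculation gives a reaction energy of -36.6 kcal/mol in electronic energy and of -21.5 kcal/mol in free energy: its correction is +15.1 kcal/mol. +12.9 kcal/mol is the entropy term by itself: two freely moving molecules have become one, which trades translation and rotation for vibration; beside the entropy term stands +2.2 kcal/mol of zero-point energy and thermal enthalpy. Over 22,021 computed steps of every class in which two molecules become one (up to 28 non-hydrogen atoms), the corrections centre on a median of +18.1 kcal/mol, with four in five between +16.1 kcal/mol and +19.7 kcal/mol; for a similar step of a class not counted here: add 18.1 kcal/mol to its electronic reaction energy; margin 2.0 kcal/mol. The margin is too narrow for some kinds of joining, though, whose correction is only about 15 kcal/mol. In this one class 71 steps are counted: median correction +16.5 kcal/mol, four fifths of them between +15.3 kcal/mol and +18.0 kcal/mol; this step's own correction lies under that range. The class's rule gives a further step's reaction energy in free energy as its electronic reaction energy plus 16.5 kcal/mol, give or take 1.5 kcal/mol (how far that range reaches from its median); the margins told here describe the correction's spread, not the reaction energy's accuracy. For this step the count of molecules alone leads to -18.5 kcal/mol, the calculation to -21.5 kcal/mol: a gap of 3.0 kcal/mol, outside the count's margin of 2.0 kcal/mol. By the class's rule the estimate is -36.6 kcal/mol plus 16.5 kcal/mol, or -20.1 kcal/mol: a gap of 1.4 kcal/mol to the computed -21.5 kcal/mol, inside that rule's margin of 1.5 kcal/mol; of the two the class's rule lands nearer; since the class's margin is the longer side of the class's range, a step beyond the end nearer the median can still lie inside that margin. This step's electronic reaction energy is better taken from ωB97M-V/def2-TZVP, which on the same geometries gives -45.0 kcal/mol.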